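Two bonds have to be made between the labelled atoms of `C/[N+:2]([CH2-:8])=[CH:7]/C#N.CO[CH:3]=[CH2:6]>>CO[C@H:3]1[CH2:8][N:2](C)[C@@H:7](C#N)[CH2:6]1`: C7-C6 and C8-C3. The step drawn here, read from left to right, is a 1,3-dipolar cycloaddition of an azomethine ylide to an alkene. On the left stands the ylide `C/[N+:2]([CH2-:8])=[CH:7]/C#N`. Its nitrogen N2 bears a methyl group and a formal positive charge; it is joined by a single bond to C8, a methylene carbon with a formal negative charge, and by a double bond to C7, which carries one hydrogen and the cyano group. The alkene partner is the methyl vinyl ether `CO[CH:3]=[CH2:6]`: C3 bears the methoxy group and one hydrogen, and C6 is its unsubstituted methylene end. C7-C6 joins the cyano-bearing end of the ylide to that methylene end, and C8-C3 joins the ylide's methylene end to the methoxy-bearing carbon. No bond breaks as drawn; C6-C3 drops to a single bond. The link drawn double from N2 to C7 is drawn single on the right. The product `CO[C@H:3]1[CH2:8][N:2](C)[C@@H:7](C#N)[CH2:6]1` is a neutral five-membered ring of N2, C8, C3, C6 and C7. C3 and C7 are stereocentres of the product, each drawn with a defined configuration. All energies are electronic energies in the gas phase; by reaction energy is meant the difference between the separate, relaxed molecules of the two sides; only the level of the energy changes: the geometries are those of B3LYP-D3(BJ)/def2-SVP. From B3LYP/def2-SVP to B3LYP-D3(BJ)/def2-SVP this step's reaction energy goes from -46.2 kcal/mol to -52.8 kcal/mol, a shift of -6.6 kcal/mol. Over 449 counted steps of this class, the median shift is -8.0 kcal/mol and eight of ten fall between -9.3 kcal/mol and -6.5 kcal/mol; this step, one of those counted, lies inside that span. For a further step of this class, take 8.0 kcal/mol off the value at B3LYP/def2-SVP, and the result estimates its reaction energy at B3LYP-D3(BJ)/def2-SVP, allowing 1.5 kcal/mol (how far the span above reaches from its median); the margin tells how well the one level can stand in for the other in this class, not how accurate either is. This step by the rule: -46.2 kcal/mol less 8.0 kcal/mol comes to -54.2 kcal/mol; at B3LYP-D3(BJ)/def2-SVP the calculation gives -52.8 kcal/mol; the difference, 1.4 kcal/mol, is inside the margin.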